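`[CH:1]#[N+:2][O-:9].COC[C:4](C(=O)OC)=[CH2:3]`

Student: How high is the barrier of this cycloaddition, and how does the number depend on the level at which it is evaluated?

Tutor: Start with the bonds. Two bonds form: C1-C3 is a new bond between the carbon end of `[CH:1]#[N+:2][O-:9]` and the methylene end of `[CH2:3]=[C:4](COC)C(=O)OC`, and O9-C4 is a new bond between the oxygen end and the alkene carbon that bears the ester group and the methoxymethyl group. Alongside them, C1-N2 drops to a double bond and C3-C4 drops to a single bond. Written out with its labels, the step is `[CH:1]#[N+:2][O-:9].COC[C:4](C(=O)OC)=[CH2:3]>>COC[C@@:4]1(C(=O)OC)[O:9][N:2]=[CH:1][CH2:3]1`. The product `COC[C@:4]1(C(=O)OC)[CH2:3][CH:1]=[N:2][O:9]1` holds a ring of five atoms as drawn, with C4 as a stereocentre carrying four different neighbours. At the saddle point the reacting atoms C1, N2, O9, C4 and C3 form a ring of five atoms, and the ester carbonyl group is s-cis to the reacting C3-C4 double bond.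

The saddle point and the minima on both sides were optimised at B3LYP-D3(BJ)/def2-SVP in the gas phase. Every other level is a single point on those geometries. That leaves open questions. What does the barrier do when the same basis set is kept and the level is named without the dispersion term? What does it do when the basis set in the name is exchanged? And where do the three barriers then stand?

Before any energy, the convention: what follows is electronic energy at B3LYP-D3(BJ)/def2-SVP in the gas phase wherever nothing else is named, with each barrier counted from the separated molecules.

Take the shifts one after another, each counted from the geometry's own level. For the level with the same basis set, in electronic energy in the gas phase, the change from B3LYP-D3(BJ)/def2-SVP to B3LYP/def2-SVP//B3LYP-D3(BJ)/def2-SVP raises the barrier, counted from the separated molecules, by 6.9 kcal/mol. For the level with the other basis set, in electronic energy in the gas phase, the change from B3LYP-D3(BJ)/def2-SVP to B3LYP-D3(BJ)/def2-TZVP//B3LYP-D3(BJ)/def2-SVP raises the barrier, counted from the separated molecules, by 2.6 kcal/mol.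

Now the barriers themselves, in the same order of levels. As the calculation has it, the barrier in electronic energy above the separated molecules in the gas phase, always with the saddle point and the minima on both sides as optimised at B3LYP-D3(BJ)/def2-SVP, comes to 7.3 kcal/mol at B3LYP-D3(BJ)/def2-SVP, 14.2 kcal/mol at B3LYP/def2-SVP and 9.8 kcal/mol at B3LYP-D3(BJ)/def2-TZVP.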